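`[Au+:4]<-1(<-[C:3](c2cn(c(nc2[NH2:2])=O)[C@@H]2O[C@@]3(CO)CO[C@H]3[C@H]2OC)#[C:5]1C)<-[C:1]1N(c2c(cc(cc2C)C)C)CCN1c1c(C)cc(cc1C)C`

Au4-C1 stays on both sides of the step, along with the pyrimidinone ring and the fused oxygen rings on its ring nitrogen. `[Au+:4]<-1(<-[C:3](c2cn(c(nc2[NH2:2])=O)[C@@H]2O[C@@]3(CO)CO[C@H]3[C@H]2OC)#[C:5]1C)<-[C:1]1N(c2c(cc(cc2C)C)C)CCN1c1c(C)cc(cc1C)C>>[Au:4]([C:3]1c2cn(c(nc2[NH2+:2][C:5]=1C)=O)[C@@H]1O[C@@]2(CO)CO[C@H]2[C@H]1OC)<-[C:1]1N(c2c(C)cc(C)cc2C)CCN1c1c(cc(C)cc1C)C`. The ligands on Au4 at the start include a dimesityl imidazolidinylidene carbene. Au4 also holds C3-C5 side-on. The step is the attack of an ortho heteroatom on an aryl alkyne bound to gold. I see N2 as an amino nitrogen on the ring, on the carbon next to the one bearing C3. C5 carries a methyl group. By the drawing, C5-N2 forms, and Au4-C5 breaks. The new ring has five members: N2, C5, C3 and two carbons of the pyrimidinone. The neural network potential OrbMol v2 provided both energies and geometries. The system carries one positive charge in all, with no counterion.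

The forecaster was given the structures, the type of step, the method and a remark on the start, but no number. The forecaster took the saturated carbene for a strong donor that left gold a somewhat softer acid but still polarised the alkyne well, and it judged that the mesityl wings shielded the metal without hindering an attack on the face opposite gold. It rated N2 a poor nucleophile, its electrons being shared with the electron-poor pyrimidinone ring, and saw that N2 had to twist out of conjugation to attack. The five-endo closure, it reasoned, brought N2 to C5 at a tight angle and forced the alkyne to bend strongly inside the forming ring. The forecaster reasoned that the methyl on C5 helped by stabilising positive charge there, which favoured gold slipping toward C3 and stretched Au4-C5 well before the new bond was complete. In the product it pictured a vinyl gold species with a tetrahedral, positively charged nitrogen that had lost its conjugation, in a new ring with no real aromatic gain. With nothing around the cation to ease that localised charge and no proton transfer in the step, it judged the step uphill, offset partly by a pi bond turning into a sigma bond and by a strong gold-carbon bond. It judged that an uphill step implied a late saddle point, and it expected a barrier moderate to fairly high.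

OrbMol v2 was fitted to ωB97M-V/def2-TZVPD; a small network trained at this level on like steps corrected the electronic energies. Now the energies. The scale is gas-phase electronic energy, from the starting minimum, if nothing else is said. I find a 21.0 kcal/mol barrier in electronic energy. The barrier is that of a single initial conformer. For the barrier in electronic energy the forecast was 22.0 kcal/mol, 1.0 kcal/mol too high. The second minimum sits 3.5 kcal/mol above the first in electronic energy. For the end minus the start in electronic energy the forecast came to 8.0 kcal/mol, 4.5 kcal/mol too high. I also note 17.5 kcal/mol in electronic energy for the reverse step. The electronic energies hold no zero-point energy. The thermal terms were taken from the uncorrected potential. That gives a barrier that comes to 23.6 kcal/mol in free energy (298 K, one atmosphere, low modes treated after Grimme). The free energy of the step at 298 K comes to 9.1 kcal/mol.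

The lengths come next. C5-N2 runs from 2.21 Å in the transition state to 1.53 Å in the second minimum. The guess for C5-N2 in the transition structure, 1.82 Å, ended up 0.39 Å too short. Au4-C5 stands at 2.82 Å at the transition state, against 2.23 Å in the first minimum and 3.09 Å in the second minimum. On Au4-C5 in the transition state the forecaster said 2.72 Å, which is 0.10 Å too short. Au4-C3 runs from 2.23 Å through 2.07 Å at the transition state to 2.04 Å. C3-C5 goes from 1.23 Å through 1.27 Å in the transition state to 1.33 Å. At the saddle point the angle Au4-C3-C5 comes to 113°; it is 74° in the first minimum and 132° in the second minimum. Au4-C1 moves from 2.04 Å through 2.03 Å at the saddle point to 2.04 Å. The angle C1-Au4-C3 is 174° in the transition state and 173° in the second minimum. Only this one step of the cycle was calculated.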